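`Br[C:1]#[N+:2][O-:6].O=C(C(F)(F)F)[C:4]1=[CH:3]CCC1`

How far does the barrier of this ring closure move when the bromine on C1 is swapped for a trifluoromethyl group? Let us put the bromo member on the board, labels and all: `Br[C:1]#[N+:2][O-:6].O=C(C(F)(F)F)[C:4]1=[CH:3]CCC1>>O=C(C(F)(F)F)[C@:4]12CCC[C@H:3]1[O:6][N:2]=[C:1]2Br`. On the left stand two partners. One is the nitrile oxide `Br[C:1]#[N+:2][O-:6]`, with C1 triply bonded to N2 and N2 carrying O6. The other is `O=C(C(F)(F)F)[C:4]1=[CH:3]CCC1`, a five-membered carbon ring with the double bond C4-C3 and a trifluoroacetyl group on C4. The second member keeps that ring partner and carries a new group on C1: `FC(F)(F)[C:1]#[N+:2][O-:6]`.

Now we read off what has to happen. C1 bonds to C4, O6 bonds to C3, and C1, N2, O6, C3 and C4 end up in a ring of five atoms. Two bonds form, C1-C4 and O6-C3, while C4-C3 drops to a single bond and C1-N2 to a double bond. The group we changed sits on C1, an atom that gains a bond, directly on the ring being made. What does the exchange do to the barrier? Does it touch C1-C4, the bond at the changed atom, alone, or O6-C3 as well? And does the step end in the same place?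

Here the level is ωB97M-V/def2-TZVP//B3LYP-D3(BJ)/def2-SVP in the gas phase, energies are told in electronic energy and a barrier is measured from the complex of the two partners, save where something else is named. For the exchange at C1, going from the bromo member to the trifluoromethyl member raises the barrier in electronic energy above the complex of the two partners at ωB97M-V/def2-TZVP//B3LYP-D3(BJ)/def2-SVP in the gas phase by 2.2 kcal/mol, from 13.1 kcal/mol to 15.3 kcal/mol.

We stand at each saddle point in turn. The changed group hangs on C1. Our next bond to ask about is C1-C4. In the optimised structures, C1-C4 at the transition state of the bromo member, 2.32 Å, is longer than that bond at the transition state of the trifluoromethyl member, 2.27 Å. Then we go to the other new bond, where O6 stands two bonds away from C1 as drawn. Here the calculation has it that O6-C3 at the transition state of the trifluoromethyl member, 2.28 Å, is longer than that bond at the transition state of the bromo member, 2.23 Å.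

Lengths alone leave us asking how far each bond has travelled from its starting point, and that is a question of bond order. The bond orders are of Wiberg's kind, in the IAO basis, at B3LYP-D3(BJ)/def2-SVP. Taking the bromo member on its own, O6-C3 and C1-C4 are about equally far along at the transition state of the bromo member. Set the two members next to each other and the two members are about the same in the share of its change in bond order that C1-C4 has made and the share of its change in bond order that O6-C3 has made, all at the transition state.

Where do the saddle points stand along the whole path? The transition state is early in both members.

Then the other end of the path: once the ring is closed, what has each member come to? The reaction energy in electronic energy between the minima at the two ends of the path at ωB97M-V/def2-TZVP//B3LYP-D3(BJ)/def2-SVP in the gas phase for the bromo member, -47.8 kcal/mol, and that for the trifluoromethyl member, -46.9 kcal/mol, are about the same.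

We write up one last pair of barriers and leave the reading of them to the room. The calculation also gives a 10.4 kcal/mol barrier in electronic energy above the complex of the two partners at B3LYP-D3(BJ)/def2-SVP in the gas phase for the bromo member. Beside it we put a 13.0 kcal/mol barrier in electronic energy above the complex of the two partners at B3LYP-D3(BJ)/def2-SVP in the gas phase for the trifluoromethyl member.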